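Bonds to track in `CC(=O)[N-:1][N+:7](C)=[CH2:3].COC(=O)[CH:6]=[CH2:9]>>COC(=O)[C@@H:6]1[N:1](C(C)=O)[N:7](C)[CH2:3][CH2:9]1`: C3-C9 and N1-C6 are new on the product side, and C3-N7 and C9-C6 each drop to a single bond. As drawn, from left to right, this step is a 1,3-dipolar cycloaddition of an azomethine imine to an alkene.

Left side, the azomethine imine `CC(=O)[N-:1][N+:7](C)=[CH2:3]`: a chain of three atoms, N1, N7 and C3. N1 bears the formal negative charge and an acetyl group. N7, its neighbour, bears the formal positive charge and a methyl group, and it is double-bonded to C3, a methylene end. Also on the left, the alkene `COC(=O)[CH:6]=[CH2:9]`: C9 is the methylene end, and C6 holds one hydrogen and the methoxycarbonyl group. Right side, one neutral molecule, `COC(=O)[C@@H:6]1[N:1](C(C)=O)[N:7](C)[CH2:3][CH2:9]1`: a five-membered ring of N1, N7, C3, C9 and C6, two nitrogens next to each other and three carbons. The new bond C3-C9 joins two methylene carbons. The new bond N1-C6 joins the acetyl-bearing nitrogen to the carbon that bears the ester group. The drawing fixes one configuration at C6, a stereocentre on the product side alone.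

All energies are electronic energies in the gas phase; the geometries come from B3LYP-D3(BJ)/def2-SVP and stay the same at both levels; by reaction energy is meant the difference between the separate, relaxed molecules of the two sides. This step's reaction energy is -38.9 kcal/mol at B3LYP/def2-SVP and -47.7 kcal/mol at B3LYP-D3(BJ)/def2-SVP; the shift is -8.8 kcal/mol. Among the 238 steps counted for this class, the shift has a median of -8.8 kcal/mol, eight of ten from -10.7 kcal/mol to -7.3 kcal/mol; among those counted, this step lies inside that span. As to a further step of the class, take 8.8 kcal/mol off its reaction energy at B3LYP/def2-SVP to estimate the one at B3LYP-D3(BJ)/def2-SVP, usually to within 1.9 kcal/mol, that span's farthest reach from its median; the margin is on the shift between the two levels alone, not on how accurate either level is. Worked on this step, -38.9 kcal/mol less 8.8 kcal/mol makes -47.7 kcal/mol: the value at B3LYP-D3(BJ)/def2-SVP, to the tenth.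

How often such an estimate holds was counted on some computed cases of the class; for further cases it may hold less often.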